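`N[CH2:7][NH:5][C:3](=O)O`

Note to self: the ring to keep in mind is the one the reacting atoms make at the saddle point, four atoms, C7, N5, C3 and H7, in this reaction: `N[CH2:7][NH:5][C:3](=O)O>>[H]/[N:5]=[CH:7]\N.O=[CH:3]O`. A carbon-hydrogen bond forms, a carbon-hydrogen bond breaks, a carbon-nitrogen bond breaks and a carbon-nitrogen single bond becomes a double bond: this pattern the step shares with the other members of its class, steps that start from one molecule, all from two public data sets, all recomputed at one level. In the steps of one class the same bonds change and the same ones share an atom; the members have at most 10 non-hydrogen atoms.

The reactant `N[CH2:7][NH:5][C:3](=O)O` is a small open-chain molecule, a carbamic acid with an aminomethyl group on its nitrogen. Its heavy-atom chain runs from the amino nitrogen to C7, then N5, then C3. C7 is a methylene carbon: it bears the amino nitrogen, N5, H7 and one further hydrogen. N5 is a secondary nitrogen, bonded to C7, C3 and one hydrogen. C3 is the acid carbon, with a doubly bonded oxygen, a hydroxyl group and N5, and it carries no hydrogen as drawn. H7 and C3 stand at the two ends of the path H7, C7, N5, C3. No atom in any of the drawn structures has a formal charge.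

In this one step, the C7-H7 bond breaks, the new C3-H7 bond forms, the N5-C3 bond breaks and C7-N5 rises to a double bond. One molecule gives two. In formamidine, `[H]/[N:5]=[CH:7]\N`, C7 bears the amino nitrogen and one hydrogen beside its double bond to N5, and N5 bears one hydrogen. In formic acid, `O=[CH:3]O`, C3 bears the former H7, the doubly bonded oxygen and the hydroxyl group.

Measured from the minimum at the reactant end of the path, the two barriers share one level, B3LYP-D3(BJ)/def2-SVP, which also gave geometries and harmonic frequencies; the gas counts as ideal, 1 atm, 298.15 K; in this class one molecule passes through the saddle point. Three terms lead from the electronic barrier to the free energy of activation: zero-point energy, thermal enthalpy, and minus the temperature times the entropy, each as a change. The electronic barrier of this step, 82.7 kcal/mol, becomes 78.8 kcal/mol in free energy: the correction amounts to -3.9 kcal/mol. In the 83 steps counted for this class the median correction is -3.5 kcal/mol, four in five from -5.1 kcal/mol to -2.4 kcal/mol; this step's correction lies inside that range. An estimate for a further step of the class: its electronic barrier with 3.5 kcal/mol taken off, give or take 1.6 kcal/mol; at least four counted steps in five bear that out. On this step the rule predicts 79.2 kcal/mol, the calculation finds 78.8 kcal/mol, 0.4 kcal/mol away, inside the margin.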